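Student: When somebody quotes a barrier for this ring opening, how far does the number depend on the level that was used?

Tutor: Let us start from the molecule itself, `C=[C:6]1[CH:8]=[N:4][CH:9]=[CH:1]1`. It is a ring of five atoms, four carbons and the nitrogen N4. C6 carries a methylene group outside the ring, joined to it by a double bond. Inside the ring C6 has two neighbours, C8 and C1. C8 is doubly bonded to N4, N4 is singly bonded to C9, and C9 is doubly bonded to C1.

Now the product, `C=[C:6]=[CH:1][CH:9]=[N+:4]=[CH-:8]`. It is an open chain. Only one bond is missing: C6-C8 breaks. With that, C8 becomes a chain end bearing a formal negative charge, next to N4 with a formal positive charge. In the drawing C9-N4 rises to a double bond, C9-C1 drops to a single bond, and C6-C1 rises to a double bond. C6 then holds two double bonds, one to its methylene group and one to C1. At the saddle point the reacting atoms form a ring of five atoms.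

So one bond is cut and the remaining bonds are redrawn around it. How high is the climb, and where does the open chain lie against the closed ring? Before any energy, the convention: the level is B3LYP-D3(BJ)/def2-SVP in the gas phase and the energies are given in electronic energy, unless something else is named; a barrier is counted from the minimum at the reactant end of the path.

For the ring opening the calculation gives a barrier of 65.1 kcal/mol in electronic energy above the minimum at the reactant end of the path at B3LYP-D3(BJ)/def2-SVP in the gas phase. The open chain comes with a reaction energy in electronic energy between the minima at the two ends of the path at B3LYP-D3(BJ)/def2-SVP in the gas phase that comes to 55.2 kcal/mol.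

The saddle point and the minima on both sides were optimised only there; each further level is a single point on those structures. What happens to your number then? Take the nearest name in the list to begin with, the same method minus its dispersion term. There the step has a barrier of 65.1 kcal/mol in electronic energy above the minimum at the reactant end of the path at B3LYP/def2-SVP//B3LYP-D3(BJ)/def2-SVP in the gas phase, and in electronic energy in the gas phase, the change from B3LYP-D3(BJ)/def2-SVP to B3LYP/def2-SVP//B3LYP-D3(BJ)/def2-SVP moves the barrier, counted from the minimum at the reactant end of the path, by 0.1 kcal/mol, which counts as about the same. The two ends of the path show a reaction energy in electronic energy between the minima at the two ends of the path at B3LYP/def2-SVP//B3LYP-D3(BJ)/def2-SVP in the gas phase that comes to 54.0 kcal/mol.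

Next comes a level with another name and another basis set. For the cleavage it yields a barrier of 69.1 kcal/mol in electronic energy above the minimum at the reactant end of the path at M06-2X/def2-TZVP//B3LYP-D3(BJ)/def2-SVP in the gas phase. Against the starting value, in electronic energy in the gas phase, the change from B3LYP-D3(BJ)/def2-SVP to M06-2X/def2-TZVP//B3LYP-D3(BJ)/def2-SVP raises the barrier, counted from the minimum at the reactant end of the path, by 4.0 kcal/mol. Its companion number is a reaction energy in electronic energy between the minima at the two ends of the path at M06-2X/def2-TZVP//B3LYP-D3(BJ)/def2-SVP in the gas phase that comes to 58.9 kcal/mol.

One level remains. Here the opening has a barrier of 70.1 kcal/mol in electronic energy above the minimum at the reactant end of the path at ωB97M-V/def2-TZVP//B3LYP-D3(BJ)/def2-SVP in the gas phase, alongside a reaction energy in electronic energy between the minima at the two ends of the path at ωB97M-V/def2-TZVP//B3LYP-D3(BJ)/def2-SVP in the gas phase that comes to 62.2 kcal/mol. As for the shift, in electronic energy in the gas phase, the change from B3LYP-D3(BJ)/def2-SVP to ωB97M-V/def2-TZVP//B3LYP-D3(BJ)/def2-SVP raises the barrier, counted from the minimum at the reactant end of the path, by 5.0 kcal/mol.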